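The bonds at stake can be read off the drawn step `C(Oc1ccccc1)C(c1c(O)cc([c:1]c1OC[CH:5]=[CH2:4])C)=O>>O=C(COc1ccccc1)c1c2OC[C@H:5]([c:1]2c(C)cc1O)[CH2:4]`: C5-C1 forms. No bond is drawn as breaking. C4-C5 becomes single. The step is a closure of a five-membered ring by an aryl radical onto an allyl group. In the reactant, C1 is the ring carbon that carries the unpaired electron. It stands between the carbon bearing the methyl group and the carbon bearing the allyl ether oxygen. That oxygen is joined to a methylene group, and this methylene group is joined to C5, the inner carbon of the double bond. C4 is the terminal carbon of that double bond. The hydroxy group and the ketone side chain with its phenoxy group sit on other carbons of the ring, and neither of those carbons is next to C1. In the product, C5 is bonded to C1, the new ring contains the ether oxygen, and the unpaired electron stands on C4, which is bonded to C5 and lies outside the new ring. The double bond has a C4-C5 distance of 1.32 Å at the start of the path. How far apart are C5 and C1 at the saddle point, and how long is C4-C5 there? The calculation gives a C5-C1 distance of 2.36 Å at the saddle point, with C4-C5 of length 1.34 Å in the transition structure. And what are these two distances in the product? The computed structure shows C5-C1 measuring 1.52 Å at the path's product end, with C4-C5 at 1.48 Å in the path's last minimum. How large is the barrier, and where does the step finish in energy? From here on, barriers count from the minimum on the reactant side, in gas-phase electronic energy. The geometries and energies were computed with a neural network potential, OrbMol v2. The closure of the ring has a barrier of 1.6 kcal/mol. The step as a whole comes out with a -36.2 kcal/mol reaction energy, between the path's two minima. The path was followed from one starting conformer. The potential imitates ωB97M-V with def2-TZVPD.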